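Student: When I say "the barrier" of this step, which number do I mean, and how high is it?

Tutor: Look first at what sits on the reacting atoms in `Clc1ccc([CH:3]=[N+:2]=[N-:5])cc1.C[C:6]#[C:4]C>>C[C:6]1=[C:4](C)[N:5]=[N:2][C@@H:3]1c1ccc(Cl)cc1`. C3 carries a hydrogen and the chlorophenyl group, and N5 is the terminal nitrogen, joined only to N2. C6 and C4 are the two ends of the triple bond, and each carries one methyl group. C3-C6 and N5-C4 are the two bonds that form. The product holds a ring of five atoms.

The step drawn here, read from left to right, is a 1,3-dipolar cycloaddition of a diazo compound to an alkyne.

The forecaster reasoned that the chlorophenyl group on C3 would spread the negative charge of the dipole and make it slightly less reactive. It expected the approach to make room for a methyl group at each alkyne end. It mistakenly thought this alkyne a less nucleophilic partner than an electron-poor alkene, when the alkyne is in fact the less electrophilic one. The barrier should then stand clearly above those of activated partners. The forecaster reasoned that two pi bonds would be traded for two new sigma bonds and that the high-energy diazo unit would become a cyclic azo linkage. It expected lost conjugation of the aryl ring, the cost of the ring and compression of the adjacent methyl groups to work against this.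

Now the height. Energies are given in electronic energy at ωB97M-V/def2-TZVP//B3LYP-D3(BJ)/def2-SVP in the gas phase and a barrier is counted from the separated molecules, unless something else is named. The calculation gives a 19.1 kcal/mol barrier above the separated molecules, in electronic energy at ωB97M-V/def2-TZVP//B3LYP-D3(BJ)/def2-SVP in the gas phase. The blind forecast of 19.0 kcal/mol for the barrier in electronic energy above the separated molecules at ωB97M-V/def2-TZVP//B3LYP-D3(BJ)/def2-SVP in the gas phase turned out 0.1 kcal/mol too low, which counts as a hit.

The same saddle point can carry other kinds of energy. First comes a 20.3 kcal/mol barrier above the separated molecules, in electronic energy with zero-point energy at ωB97M-V/def2-TZVP//B3LYP-D3(BJ)/def2-SVP in the gas phase. Next stands a 19.7 kcal/mol barrier above the separated molecules, in enthalpy at ωB97M-V/def2-TZVP//B3LYP-D3(BJ)/def2-SVP in the gas phase. Free energy then brings a 32.7 kcal/mol barrier above the separated molecules, in free energy (harmonic, 1 atm) at ωB97M-V/def2-TZVP//B3LYP-D3(BJ)/def2-SVP in the gas phase. The treatment of low modes after Grimme gives each vibration an entropy between that of a harmonic oscillator and that of a free rotor, and the softer the vibration, the closer to the rotor, while zero-point energy and enthalpy stay harmonic. That treatment gives a 32.8 kcal/mol barrier above the separated molecules, in free energy (low modes after Grimme, 1 atm) at ωB97M-V/def2-TZVP//B3LYP-D3(BJ)/def2-SVP in the gas phase. Back with the harmonic treatment, a change of standard state leads to a 30.8 kcal/mol barrier above the separated molecules, in free energy (harmonic, 1 M) at ωB97M-V/def2-TZVP//B3LYP-D3(BJ)/def2-SVP in the gas phase. The low-mode treatment on that standard state gives a 30.9 kcal/mol barrier above the separated molecules, in free energy (low modes after Grimme, 1 M) at ωB97M-V/def2-TZVP//B3LYP-D3(BJ)/def2-SVP in the gas phase.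

The level of theory can change as well, on unchanged geometries. With the saddle point and the minima on both sides kept as optimised at B3LYP-D3(BJ)/def2-SVP, the barrier in electronic energy above the separated molecules in the gas phase comes to 15.6 kcal/mol at B3LYP-D3(BJ)/def2-SVP, 17.9 kcal/mol at B3LYP-D3(BJ)/def2-TZVP, 18.9 kcal/mol at M06-2X/6-311+G(d,p), 21.4 kcal/mol at M06-2X/def2-TZVP and 19.1 kcal/mol at ωB97M-V/def2-TZVP. Each of these can also be read as a shift. To begin with, in electronic energy in the gas phase, the change from B3LYP-D3(BJ)/def2-SVP to B3LYP-D3(BJ)/def2-TZVP//B3LYP-D3(BJ)/def2-SVP raises the barrier, counted from the separated molecules, by 2.3 kcal/mol. Next, in electronic energy in the gas phase, the change from B3LYP-D3(BJ)/def2-SVP to M06-2X/6-311+G(d,p)//B3LYP-D3(BJ)/def2-SVP raises the barrier, counted from the separated molecules, by 3.3 kcal/mol. Finally, in electronic energy in the gas phase, the change from B3LYP-D3(BJ)/def2-SVP to M06-2X/def2-TZVP//B3LYP-D3(BJ)/def2-SVP raises the barrier, counted from the separated molecules, by 5.8 kcal/mol.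

The medium comes last, with two continuum models for each of two solvents. Going from the gas phase to a conductor-like polarizable continuum model of toluene at B3LYP-D3(BJ)/def2-SVP, in electronic energy, raises the barrier, counted from the separated molecules, by 1.2 kcal/mol. Then, going from the gas phase to the SMD (solvation model based on density) continuum model of toluene at B3LYP-D3(BJ)/def2-SVP, in electronic energy, raises the barrier, counted from the separated molecules, by 1.5 kcal/mol. Next, going from the gas phase to a conductor-like polarizable continuum model of acetonitrile at B3LYP-D3(BJ)/def2-SVP, in electronic energy, raises the barrier, counted from the separated molecules, by 2.0 kcal/mol. And going from the gas phase to the SMD (solvation model based on density) continuum model of acetonitrile at B3LYP-D3(BJ)/def2-SVP, in electronic energy, raises the barrier, counted from the separated molecules, by 2.1 kcal/mol.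

That leaves where the step leads. The geometry's own level gives a reaction energy of -41.6 kcal/mol between the minima at the two ends of the path, in electronic energy at B3LYP-D3(BJ)/def2-SVP in the gas phase. The path ends at a reaction energy of -47.7 kcal/mol between the minima at the two ends of the path, in electronic energy at ωB97M-V/def2-TZVP//B3LYP-D3(BJ)/def2-SVP in the gas phase. The step also shows a reaction energy of -52.7 kcal/mol between the separate, relaxed molecules of the two sides, in electronic energy at ωB97M-V/def2-TZVP//B3LYP-D3(BJ)/def2-SVP in the gas phase. The blind forecast of -33.0 kcal/mol for the reaction energy in electronic energy between the separate, relaxed molecules of the two sides at ωB97M-V/def2-TZVP//B3LYP-D3(BJ)/def2-SVP in the gas phase turned out 19.7 kcal/mol too high.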